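Which carbon of the triple bond ends up on oxygen?

I start with the two molecules, `C/[N+:4]([O-:8])=[CH:3]/c1cccc(Cl)c1` and `FC(F)C[C:1]#[CH:6]`. In the first, N4 carries a methyl group and a formal positive charge. O8 sits on N4 with a formal negative charge. C3 is double-bonded to N4 and bears a chlorophenyl ring. C3, N4 and O8 make a chain of three atoms, with C3 and O8 as its ends. In the second molecule, C1 and C6 are joined by the triple bond. C1 bears the chain with the two fluorines, and C6 bears a hydrogen.

Each end of the three-atom chain has to reach one carbon of the triple bond. C3 can take C6 or C1, and O8 then takes the other carbon. I write out both pairings.

One is `C/[N+:4]([O-:8])=[CH:3]/c1cccc(Cl)c1.FC(F)C[C:1]#[CH:6]>>C[N:4]1[O:8][C:1](CC(F)F)=[CH:6][C@@H:3]1c1cccc(Cl)c1`. Here C3-C6 forms and O8-C1 forms, which puts the substituted carbon on oxygen. The other is `C/[N+:4]([O-:8])=[CH:3]/c1cccc(Cl)c1.FC(F)C[C:1]#[CH:6]>>C[N:4]1[O:8][CH:6]=[C:1](CC(F)F)[C@@H:3]1c1cccc(Cl)c1`. Here C3-C1 forms and O8-C6 forms, which puts the substituted carbon on C3. Each path makes two new bonds. On each, C3-N4 drops to a single bond, and C1 and C6 end up joined by a double bond. Each product holds a five-membered ring of N4, O8, C1, C6 and C3.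

Three questions are open for me. How far apart are the reacting atoms at each transition state? How far have the new bonds come there? How high is each barrier?

I take the substituted carbon at oxygen path now. The reacting atoms form a ring of five atoms at its saddle point. The optimised structure has lengths of 2.15 Å for C3-C6 and 2.12 Å for O8-C1 at the transition state of the substituted carbon at oxygen path. How far have those two bonds come? Bond orders are Wiberg bond orders in the IAO basis, at B3LYP-D3(BJ)/def2-SVP. C3-C6 stands at 36% of its change in bond order at the transition state of the substituted carbon at oxygen path. In the same structure, O8-C1 stands at 29% of its change in bond order.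

I turn to the substituted carbon at carbon path, where the reacting atoms again form a ring of five atoms. Its saddle point has lengths of 2.23 Å for C3-C1 and 2.01 Å for O8-C6 at the transition state of the substituted carbon at carbon path. I read the bond orders there as well. C3-C1 stands at 33% of its change in bond order. For the second new bond, O8-C6 stands at 34% of its change in bond order.

I have both geometries, and the height of each barrier is the next thing to settle. Unless the sentence names something else, read every energy as electronic energy at ωB97M-V/def2-TZVP on geometries from B3LYP-D3(BJ)/def2-SVP in the gas phase and every barrier as measured from the separated molecules. Going from the substituted carbon at carbon path to the substituted carbon at oxygen path lowers the barrier in electronic energy above the separated molecules at ωB97M-V/def2-TZVP//B3LYP-D3(BJ)/def2-SVP in the gas phase by 1.2 kcal/mol, from 14.3 kcal/mol to 13.1 kcal/mol. Back to my opening question, then: the substituted carbon at oxygen path is favoured over the substituted carbon at carbon path, of the paths computed.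

I still want to see what sets the two saddle points apart. Does one new bond run ahead of the other on the path with the substituted carbon at carbon? O8-C6 and C3-C1 are about equally far along at the transition state of the substituted carbon at carbon path. Where do the two saddle points stand along their paths? The transition state is early in both paths.

Now the products, which differ in where the chain sits on the ring. How do their energies compare? The reaction energy in electronic energy between the separate, relaxed molecules of the two sides at ωB97M-V/def2-TZVP//B3LYP-D3(BJ)/def2-SVP in the gas phase on the substituted carbon at oxygen path, -49.0 kcal/mol, is lower than that on the substituted carbon at carbon path, -47.7 kcal/mol.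

I look at the two barriers once more, and the barrier in electronic energy above the separated molecules at B3LYP-D3(BJ)/def2-SVP in the gas phase on the substituted carbon at carbon path, 9.2 kcal/mol, and that on the substituted carbon at oxygen path, 8.4 kcal/mol, are about the same.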